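`CN1[CH2:5][C:7](c2ccccc2F)=[C:4](C)[CH2:8]1`

A methyl group stands on the ring nitrogen, a second methyl group stands on C4, and a phenyl ring carrying fluorine next to its point of attachment stands on C7: these are the groups on and beside the reacting atoms of the reaction `CN1[CH2:5][C:7](c2ccccc2F)=[C:4](C)[CH2:8]1>>Cn1[cH:5][c:7](-c2ccccc2F)[c:4](C)[cH:8]1.[H][H]`. As drawn, from left to right, this step is a loss of dihydrogen from a five-membered ring (a 1,4-elimination across the ring).

The reactant `C[C:4]1=[C:7](c2ccccc2F)[CH2:5]N(C)[CH2:8]1` is a tertiary amine whose five-membered ring holds one nitrogen and four carbons. The nitrogen is bonded to C5, to C8 and to its methyl group. C5 and C8 are the two methylene carbons of the ring, and each carries two hydrogens: H5 is one of the pair on C5, and H8 is one of the pair on C8. C5 is bonded to C7, and C8 is bonded to C4. C7 and C4 are joined to each other by the double bond of the ring as drawn, and neither carries a hydrogen. The ring therefore runs from the nitrogen through C5, C7, C4 and C8 back to the nitrogen, with the fluorophenyl group on the carbon next to C5 and the methyl group on the carbon next to C8.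

In this step C5-H5 breaks and C8-H8 breaks, and H5-H8 forms, giving the dihydrogen molecule `[H][H]`. C5-C7 rises to a double bond, C4-C8 rises to a double bond, and C7-C4 drops to a single bond. The product `C[c:4]1[cH:8]n(C)[cH:5][c:7]1-c1ccccc1F` is a pyrrole with two new ring double bonds, and C5 and C8 now bear one hydrogen each.

Both barriers count from the reactant at its lowest located minimum, at B3LYP-D3(BJ)/def2-SVP in the gas phase, with geometries and harmonic frequencies of that level; in this class one molecule passes through the saddle point. Vibrations keep half a quantum each even at absolute zero: the zero-point energy; its change on the way to the saddle point goes into the barrier. The barrier goes from 45.6 kcal/mol in electronic energy to 41.1 kcal/mol with zero-point energy: by -4.5 kcal/mol. 159 reactions counted for the class: a median correction of -4.6 kcal/mol, four in five between -5.1 kcal/mol and -4.5 kcal/mol. Among these reactions a correction of -4.6 kcal/mol brought the electronic barrier to the one with zero-point energy, within a margin of 0.5 kcal/mol, in at least four cases in five. 45.6 kcal/mol less 4.6 kcal/mol leaves 41.0 kcal/mol; computed: 41.1 kcal/mol; the gap, 0.1 kcal/mol, lies inside the margin.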